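What happens when this four-membered ring opens, and how high is the barrier?

Let us begin with the drawing itself, `C[C@@H:7]1[CH2:3][C:1](c2cccnc2)=[N:8]1>>C/[CH:7]=[N:8]/[C:1](c1cccnc1)=[CH2:3]`, and take it atom by atom. On the left side the ring holds C1, C3, C7 and N8. C1 carries a heteroaryl ring, and one carbon of that ring lies between the point of attachment and the ring nitrogen. C1 also has a double bond to N8, the one double bond in the four-membered ring. Beside C1 stands C3, a methylene carbon with two hydrogens and no substituent. C7 bears a methyl group and one hydrogen, and it is the stereocentre of the molecule. N8 carries no hydrogen and is bonded to C1 and C7. Walk round the ring and you see that C3-C7 lies opposite the double bond.

Now read the right side. No four-membered ring is left: the same atoms form an open chain, running from the methyl carbon through C7, N8 and C1 to C3. C7 is double-bonded to N8 and keeps its methyl group and its hydrogen, and it is no stereocentre here. C1 keeps the heteroaryl ring and is double-bonded to C3, now a terminal methylene. Both sides hold the same atoms, so this is an isomerisation: nothing enters and nothing leaves. Set the two sides next to each other and one single bond is gone, C3-C7, and the drawing has two double bonds where the reactant had one.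

So how high is the saddle point between these two structures?

Each number in a solvent rests on single points at the gas-phase geometries, in electronic energy at B3LYP-D3(BJ)/def2-SVP, and is set against the gas phase; the barrier is counted from the minimum at the reactant end of the path; up to 0.5 kcal/mol counts as about the same. The calculation finds a barrier of 32.1 kcal/mol in the gas phase. The conductor-like model leaves the barrier unchanged to the tenth of a kcal/mol in acetonitrile and leaves it unchanged to the tenth of a kcal/mol in toluene: both count as about the same as in the gas phase. SMD raises the barrier by 0.8 kcal/mol in acetonitrile and raises it by 0.7 kcal/mol in toluene. For acetonitrile SMD leaves the barrier 0.8 kcal/mol above the conductor-like model's, the larger of the two gaps between the models. The charges are IAO charges.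

The labelled atoms are C1, which bears the heteroaryl ring, C3, the methylene carbon, C7, which bears the methyl group, and N8, the nitrogen between C1 and C7: C3-C7 breaks, C3-C1 and N8-C7 each rise to a double bond, and C1-N8 drops to a single bond.

Signs aside, the labelled atoms bear about as much charge at the transition state as at the reactant end of the path. Take 100 steps computed alike whose labelled atoms bear about as much charge, signs aside, at the transition state: acetonitrile in the conductor-like model lowers the barrier in 48 of them, leaves it about the same in 35 and raises it in 17; this step is among the 35 with about the same barrier; in SMD acetonitrile raises this step's barrier.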